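Student: In `c1ccc([N+:7](=[CH2:2])[O-:3])cc1.NC(=O)[CH:6]=[CH2:8]>>NC(=O)[C@@H:6]1[CH2:2][N:7](c2ccccc2)[O:3][CH2:8]1`, which bonds change between which atoms, and what margin do I keep on a further step of this class?

Tutor: Two bonds have to be made, C2-C6 and O3-C8. The step drawn here, read from left to right, is a 1,3-dipolar cycloaddition of a nitrone to an alkene. On the left stands the nitrone `[CH2:2]=[N+:7]([O-:3])c1ccccc1`: C2 is a methylene end, double-bonded to N7; N7 carries a phenyl ring and a formal positive charge; and O3, bonded to N7, carries a formal negative charge. Beside it stands acrylamide, `[CH2:8]=[CH:6]C(N)=O`, in which C6 bears the carbamoyl group and one hydrogen, and C8 is the methylene end of the alkene. C2-N7 drops to a single bond. C6-C8 drops to a single bond as well, and both pairs of atoms stay bonded. On the right stands one molecule, the isoxazolidine `NC(=O)[C@H:6]1[CH2:8][O:3][N:7](c2ccccc2)[CH2:2]1`, with a saturated ring of five atoms in the sequence C2, N7, O3, C8, C6. It carries no formal charges, and C6 is now a stereocentre, drawn with one configuration.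

The comparison is of electronic energies in the gas phase; reaction energies are differences between the separate, relaxed molecules of the two sides; one set of geometries, optimised at B3LYP-D3(BJ)/def2-SVP, serves both levels. This step's reaction energy reads -30.0 kcal/mol at B3LYP/def2-SVP and -36.9 kcal/mol at B3LYP-D3(BJ)/def2-SVP, a shift of -6.9 kcal/mol. Over 482 counted steps of this class, the median shift is -7.4 kcal/mol and eight of ten fall between -9.0 kcal/mol and -6.1 kcal/mol; this step is among those counted and lies inside that span. Given a further step of the class, the reaction energy at B3LYP-D3(BJ)/def2-SVP is estimated as the one at B3LYP/def2-SVP less 7.4 kcal/mol, usually to within 1.6 kcal/mol, that span's farthest reach from its median; that margin is on the change of level alone. This step by the rule: -30.0 kcal/mol less 7.4 kcal/mol comes to -37.4 kcal/mol; the value computed at B3LYP-D3(BJ)/def2-SVP is -36.9 kcal/mol; 0.5 kcal/mol apart, inside the margin.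

How often such an estimate holds was counted on some computed cases of the class; for further cases it may hold less often.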